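The bonds to be made and broken are those of `Cc1cccc([C:2](=[O:7])[CH2:9][SiH:4](C)C)c1>>Cc1cccc([C:2]([O:7][SiH:4](C)C)=[CH2:9])c1`: Si4-O7 forms and Si4-C9 breaks. As drawn, from left to right, this step is a 1,3-shift of a silyl group from carbon to oxygen.

What is the molecule on the left? It is a ketone with C2 as its carbonyl carbon, joined by a double bond to O7. C2 bears a benzene ring, which has a methyl group meta to that attachment, and the methylene carbon C9. Besides its two hydrogens, C9 carries Si4, a silicon with one hydrogen and two methyl groups. The reacting atoms run as a chain, Si4, C9, C2, O7, with silicon and oxygen at its two ends.

What is the molecule on the right? It is a silyl enol ether, in which O7 links C2 to Si4. The neighbours of Si4 on this side are O7, one hydrogen and two methyl groups. C9 is a terminal methylene carbon, and its only bond to a heavy atom runs to C2.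

What becomes of the bonds between C2 and its two chain neighbours? C2-O7 drops to a single bond, and C9-C2 rises to a double bond.

The energies are electronic, in the gas phase; a reaction energy is the difference between the reactant and the product, each at its lowest located minimum; both levels are run on one set of geometries, from B3LYP-D3(BJ)/def2-SVP. For this step the calculation gives a reaction energy of -7.4 kcal/mol at B3LYP/def2-SVP and of -6.1 kcal/mol at B3LYP-D3(BJ)/def2-SVP; the shift is +1.3 kcal/mol. Among the 203 steps counted for this class, shifts run from +0.2 kcal/mol to +2.8 kcal/mol in eight cases of ten, with a median of +1.4 kcal/mol; this step is among those counted and lies inside that span. As to a further step of the class, the estimate of the reaction energy at B3LYP-D3(BJ)/def2-SVP is the value at B3LYP/def2-SVP plus 1.4 kcal/mol, usually to within 1.4 kcal/mol, that span's farthest reach from its median; what the margin covers is the shift's spread among the counted steps, not the error of either level. Applied to this step, the rule turns -7.4 kcal/mol into -6.0 kcal/mol (plus 1.4 kcal/mol); at B3LYP-D3(BJ)/def2-SVP the calculation gives -6.1 kcal/mol, a gap of 0.1 kcal/mol, inside the margin.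

How often such an estimate holds was counted on some computed cases of the class; for further cases it may hold less often.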